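A: `[RhH2+:5]<-1<-2(<-[P:1](c3ccccc3)(c3ccccc3)CCC[P:3]1(c1ccccc1)c1ccccc1)(<-[OH:8]C)<-[CH2:6]=[CH:4]2C[C@@H](O)[C@H]1CC[C@H]2CC(=[O:7])C([C@]21O)=C>>[RhH+:5]<-1([C@H:4](C[C@@H](O)[C@@H]2[C@]3([C@H](CC(C3=C)=[O:7])CC2)O)[CH3:6])(<-[OH:8]C)<-[P:3](CCC[P:1]1(c1ccccc1)c1ccccc1)(c1ccccc1)c1ccccc1`

B: Begin at O7, the ketone oxygen. Its carbon sits in a five-membered ring, and the neighbouring ring carbon carries a methylene group.

A: That ring shares a bond with a second five-membered ring. One end of the shared bond holds a hydroxy group.

B: From the second ring's unshared carbon next to that end, a chain leaves through a carbon with its own hydroxy group, then a methylene carbon, and reaches C4. C4 is double-bonded to the terminal carbon C6.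

A: Both alkene carbons lead to Rh5. Arrows in the drawing mark atoms through which ligands lend electrons to the metal, and neighbouring carbons with arrows are held side-on as one unit.

B: In the starting complex Rh5 carries bis(diphenylphosphino)propane and methanol. H5 sits on the metal as well, beside a hydrogen without a label.

A: The whole is a cation with one charge, treated without a counterion. The origin of both energies and geometries is OrbMol v2, a neural network potential.

B: Which atoms move?

A: As drawn, the step is an insertion of an alkene into one rhodium-hydrogen bond of a cationic dihydride. The end structure has C4 on Rh5 and the former H5 on C6, now a methyl carbon. C6-H5 forms, and Rh5-H5 and Rh5-C6 pass into an agostic contact.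

B: Is the alkene ready at the outset, and how far does H5 travel?

A: At the start the alkene is already lined up with the bond from Rh5 to H5. In the reactant form Rh5-H5 is 1.57 Å, at the saddle point 1.61 Å, in the product form 1.87 Å.

B: How does the metal hold the alkene carbons along the way?

A: Rh5-C6 stands at 2.23 Å at the saddle, against 2.25 Å in the reactant form and 2.33 Å in the product form. Rh5-C4 is 2.15 Å at the saddle point and 2.06 Å in the product form. C4-C6 is 1.38 Å in the reactant form, 1.42 Å in the transition structure and 1.50 Å in the product form.

B: And the new bond?

A: C6-H5 is 1.17 Å in the product form. The saddle-point length of C6-H5 is left out, as the method fixes it less well. Though it is not drawn, at the end H5 and C6 are still held by Rh5, an agostic contact.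

B: How do the phosphorus atoms respond?

A: Rh5-P3 stands at 2.35 Å at the saddle point, against 2.40 Å in the reactant form and 2.24 Å in the product form. In the reactant form Rh5-P1 is 2.27 Å, at the transition state 2.32 Å, in the product form 2.39 Å.

B: Does the methanol hydrogen H8 keep its place near O7?

A: The distance H8···O7 stays at 1.8 Å throughout.

B: What does the step cost?

A: OrbMol v2 approximates ωB97M-V/def2-TZVPD, and a small network trained at this level on like steps corrected its electronic energies.

B: On what scale?

A: The zero is the first minimum, with gas-phase electronic energy.

B: The step carries a 2.2 kcal/mol barrier.

A: The barrier comes from a single starting conformer.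

B: The calculation also gives 7.1 kcal/mol for the reverse step.

A: Counted from the start, the final form is 4.9 kcal/mol lower.

B: How firm are these figures?

A: One barrier of the step, forward or back, lies near the method's error. Zero-point energy is missing from the electronic energies, while a hydrogen moves in this step.

B: Were other arrangements around Rh5 tried?

A: Forms with the ligands rearranged were not computed.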